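Note to self: one saddle point, several barriers. The step as drawn: `COc1ccc([C:7]2=[CH:1][C@H:8]3[O:9][C:11](=O)[C@:3]2(Cl)[CH:2]=[CH:5]3)cc1>>O=[C:11]=[O:9].COc1ccc(-[c:7]2[c:3](Cl)[cH:2][cH:5][cH:8][cH:1]2)cc1`. C3 carries the chlorine and is bonded to the carbonyl carbon C11. Its neighbour C7 carries the methoxyphenyl ring. C8 has a hydrogen and the ester oxygen O9, so the ester bridge links C3 and C8. Two carbon-carbon double bonds are drawn in the six-membered carbon ring, C7-C1 and C2-C5. Going across the arrow, C3-C11 and C8-O9 break, and O9-C11 rises to a double bond. The bridge leaves as carbon dioxide. The carbons C1, C2, C3, C5, C7 and C8 remain as a benzene ring, with the chlorine and the methoxyphenyl ring on neighbouring atoms.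

As drawn, from left to right, this step is a retro-Diels-Alder loss of carbon dioxide from the bicyclic adduct of a 2-pyrone and an alkyne.

How high is the barrier to this? Which kind of energy is being quoted, and from which point is it counted? Energies are given in electronic energy at ωB97M-V/def2-TZVP//B3LYP-D3(BJ)/def2-SVP in the gas phase, unless something else is named, and a barrier is counted from the reactant at its lowest located minimum. The saddle point comes with a barrier of 17.5 kcal/mol in electronic energy above the reactant at its lowest located minimum at ωB97M-V/def2-TZVP//B3LYP-D3(BJ)/def2-SVP in the gas phase.

Now through the kinds of energy, one at a time. Including the zero-point term, the calculation finds a barrier of 15.9 kcal/mol in electronic energy with zero-point energy above the reactant at its lowest located minimum at ωB97M-V/def2-TZVP//B3LYP-D3(BJ)/def2-SVP in the gas phase. Enthalpy brings a barrier of 16.1 kcal/mol in enthalpy above the reactant at its lowest located minimum at ωB97M-V/def2-TZVP//B3LYP-D3(BJ)/def2-SVP in the gas phase.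

The activation term that comes next is the one that fixes the rate constant: the difference between the transition state and the reactant at a given temperature and standard state.

The harmonic treatment gives a barrier of 15.9 kcal/mol in free energy (harmonic, 1 atm) above the reactant at its lowest located minimum at ωB97M-V/def2-TZVP//B3LYP-D3(BJ)/def2-SVP in the gas phase. Changing the standard state brings a barrier of 15.9 kcal/mol in free energy (harmonic, 1 M) above the reactant at its lowest located minimum at ωB97M-V/def2-TZVP//B3LYP-D3(BJ)/def2-SVP in the gas phase. With the low modes treated after Grimme, the count becomes a barrier of 15.8 kcal/mol in free energy (low modes after Grimme, 1 atm) above the reactant at its lowest located minimum at ωB97M-V/def2-TZVP//B3LYP-D3(BJ)/def2-SVP in the gas phase. The same treatment in the other standard state comes to a barrier of 15.8 kcal/mol in free energy (low modes after Grimme, 1 M) above the reactant at its lowest located minimum at ωB97M-V/def2-TZVP//B3LYP-D3(BJ)/def2-SVP in the gas phase. Going from electronic energy to free energy (low modes after Grimme, 1 M) at B3LYP-D3(BJ)/def2-SVP in the gas phase lowers the barrier, counted from the reactant at its lowest located minimum, by 1.7 kcal/mol.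

Next, the starting point. A single molecule goes in, so the count needs no complex of two partners. The path has its own end on the reactant side, and from there the count comes to a barrier of 17.5 kcal/mol in electronic energy above the minimum at the reactant end of the path at ωB97M-V/def2-TZVP//B3LYP-D3(BJ)/def2-SVP in the gas phase.

Where does the step lead? The step has a reaction energy in electronic energy between the minima at the two ends of the path at ωB97M-V/def2-TZVP//B3LYP-D3(BJ)/def2-SVP in the gas phase that comes to -50.8 kcal/mol. The calculation also has a reaction energy in electronic energy between the minima at the two ends of the path at B3LYP-D3(BJ)/def2-SVP in the gas phase that comes to -56.3 kcal/mol.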